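`C[C:5](C#N)=[N+:4]=[N-:7].[CH2:8]=[S:3]`

Five atoms make up the ring in which the bonds change: C5, N4, N7, C8 and S3. The step as drawn is `C[C:5](C#N)=[N+:4]=[N-:7].[CH2:8]=[S:3]>>C[C@@:5]1(C#N)[N:4]=[N:7][CH2:8][S:3]1`. The step drawn here, read from left to right, is a 1,3-dipolar cycloaddition of a diazo compound to a thiocarbonyl group. On the left, C5 carries a methyl group and a cyano group and is doubly bonded to N4, which is in turn doubly bonded to the terminal N7. The partner `[CH2:8]=[S:3]` brings C8 and S3, joined by a double bond. Two bonds form, C5-S3 and N7-C8, one at each end of the diazo unit. C5-N4 drops to a single bond, and S3-C8 drops to a single bond. Two separate molecules enter and one ring leaves. How high is the saddle point between them? And what number stands for that height in each kind of energy?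

For the energies that follow, the level is ωB97M-V/def2-TZVP//B3LYP-D3(BJ)/def2-SVP in the gas phase, the energies are given in electronic energy and a barrier is counted from the separated molecules, unless something else is named. On this footing the calculation finds a barrier that comes to 2.9 kcal/mol above the separated molecules, in electronic energy at ωB97M-V/def2-TZVP//B3LYP-D3(BJ)/def2-SVP in the gas phase. Zero-point energy is the first correction to this bare value, and it yields a barrier that comes to 4.7 kcal/mol above the separated molecules, in electronic energy with zero-point energy at ωB97M-V/def2-TZVP//B3LYP-D3(BJ)/def2-SVP in the gas phase. Going from electronic energy to electronic energy with zero-point energy at B3LYP-D3(BJ)/def2-SVP in the gas phase raises the barrier, counted from the separated molecules, by 1.8 kcal/mol.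

The enthalpy of activation is the difference in enthalpy between the transition state and the separated molecules, which is the electronic energy corrected for zero-point and thermal motion. For this saddle point the enthalpy term yields a barrier that comes to 3.7 kcal/mol above the separated molecules, in enthalpy at ωB97M-V/def2-TZVP//B3LYP-D3(BJ)/def2-SVP in the gas phase. Going from electronic energy to enthalpy at B3LYP-D3(BJ)/def2-SVP in the gas phase moves the barrier, counted from the separated molecules, by 0.8 kcal/mol: the two values count as about the same.

Next comes a barrier that comes to 16.5 kcal/mol above the separated molecules, in free energy (harmonic, 1 atm) at ωB97M-V/def2-TZVP//B3LYP-D3(BJ)/def2-SVP in the gas phase. Going from electronic energy to free energy (harmonic, 1 atm) at B3LYP-D3(BJ)/def2-SVP in the gas phase raises the barrier, counted from the separated molecules, by 13.6 kcal/mol. The treatment of the low modes is the following choice, and the computed value is a barrier that comes to 16.5 kcal/mol above the separated molecules, in free energy (low modes after Grimme, 1 atm) at ωB97M-V/def2-TZVP//B3LYP-D3(BJ)/def2-SVP in the gas phase. The standard state is the last choice, and the harmonic treatment then has a barrier that comes to 14.6 kcal/mol above the separated molecules, in free energy (harmonic, 1 M) at ωB97M-V/def2-TZVP//B3LYP-D3(BJ)/def2-SVP in the gas phase. Going from electronic energy to free energy (harmonic, 1 M) at B3LYP-D3(BJ)/def2-SVP in the gas phase raises the barrier, counted from the separated molecules, by 11.7 kcal/mol. The low-mode treatment has a barrier that comes to 14.6 kcal/mol above the separated molecules, in free energy (low modes after Grimme, 1 M) at ωB97M-V/def2-TZVP//B3LYP-D3(BJ)/def2-SVP in the gas phase.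

Where does the step lead? It ends in the ring `C[C@@:5]1(C#N)[N:4]=[N:7][CH2:8][S:3]1`, in which N4 and N7 share a double bond, and C8 links N7 to S3. The step has a reaction energy that comes to -25.1 kcal/mol between the minima at the two ends of the path, in electronic energy at B3LYP-D3(BJ)/def2-SVP in the gas phase. The step has a reaction energy that comes to -33.7 kcal/mol between the minima at the two ends of the path, in electronic energy at ωB97M-V/def2-TZVP//B3LYP-D3(BJ)/def2-SVP in the gas phase.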